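What happens to the bonds in `CC(C)(C)[S@@:9](=[O:6])[S:1][CH2:2]c1cccnc1>>CC(C)(C)[S:9][OH:6].c1cncc([CH:2]=[S:1])c1`, and what do its two sides come to in numbers?

Two bonds have to break and one has to form: H2-C2 and S1-S9 break, and H2-O6 is the new bond. The step drawn here, read from left to right, is a syn elimination of a thiosulfinate over five centres, giving a thiocarbonyl compound and a sulfenic acid.

Start on the left, with the one molecule there. In this thiosulfinate, S9 carries a tert-butyl group and the doubly bonded O6, and it is tied through S1 to the methylene carbon C2. On C2 stands a pyridine ring, attached at a ring carbon that has one ring atom between it and the ring nitrogen. H2 is one of the two hydrogens on C2. S9 is drawn as a stereocentre with a defined configuration, and the product side draws none at that atom.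

On the right stand two separate molecules. In the sulfenic acid, the former H2 is bonded to O6, and S9-O6 drops to a single bond. In the thiocarbonyl compound, C2-S1 rises to a double bond, and the pyridine ring is the substituent on that carbon. At the transition state the reacting atoms H2, C2, S1, S9 and O6 form a ring of five atoms.

Each reaction energy is the difference between the separate, relaxed molecules of the two sides: what the product side has, less what the reactant side has; the class is one in which one molecule becomes two; the geometries, the harmonic frequencies and the energies all come from one level, B3LYP-D3(BJ)/def2-SVP in the gas phase; free energies are for ideal gases at 298.15 K, each species at 1 atm; the entropy term of a correction is minus that temperature times the change of entropy, so a loss of entropy gives it a plus sign. The electronic reaction energy of this step, 14.7 kcal/mol, becomes 0.6 kcal/mol in free energy: the correction amounts to -14.1 kcal/mol. The entropy term alone comes to -12.4 kcal/mol: two molecules move and turn freely where one did, and what was vibration is now free motion; zero-point energy and thermal enthalpy make up the other -1.7 kcal/mol of the correction. Whatever the class, over 8,900 computed steps in which one molecule becomes two, the largest with 27 non-hydrogen atoms, the corrections have -15.2 kcal/mol as their median, and four in five of them lie from -17.1 kcal/mol to -13.4 kcal/mol; without a class to go by, the rule by the count of molecules gives the estimate: the electronic reaction energy less 15.2 kcal/mol, with a margin of 1.9 kcal/mol. The margin is too narrow for some kinds of splitting, though, which take off about 18 kcal/mol. In this one class 96 steps are counted: median correction -14.2 kcal/mol, four fifths of them between -15.5 kcal/mol and -13.5 kcal/mol; the step told here stands inside that range. To estimate the reaction energy in free energy of a further step of this class, take 14.2 kcal/mol off its electronic reaction energy and allow a margin of 1.3 kcal/mol, and at least four in five of the counted corrections lie that near the median; the two margins come from how far the corrections scatter; the error of the level itself is in neither. This step by the count of molecules: -0.5 kcal/mol, against 0.6 kcal/mol from the calculation, a gap of 1.1 kcal/mol, inside the count's margin of 1.9 kcal/mol. By the class's median, 14.7 kcal/mol less 14.2 kcal/mol, the estimate for this step is 0.5 kcal/mol: a gap of 0.1 kcal/mol to the computed 0.6 kcal/mol, inside the class's margin of 1.3 kcal/mol; of the two the class's rule lands nearer.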